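`C[N+:3](C)([CH2:7][CH3:5])[CH-:4][c:1]1ccc(Cl)cc1`

H5-C4 forms, H5-C5 breaks and C7-N3 breaks in this step: `C[N+:3](C)([CH2:7][CH3:5])[CH-:4][c:1]1ccc(Cl)cc1>>[CH2:5]=[CH2:7].C[N:3](C)[CH2:4][c:1]1ccc(Cl)cc1`. The step drawn here, read from left to right, is an alpha',beta elimination of a free ammonium ylide over five centres, the ylide carbon taking the beta hydrogen, giving an alkene and a tertiary amine.

The left side is a single molecule, the ammonium ylide `[CH3:5][CH2:7][N+:3](C)(C)[CH-:4][c:1]1ccc(Cl)cc1`. N3 carries the formal positive charge, and C4, directly bonded to it, carries the formal negative charge. C4 also bears a para-chlorophenyl ring, attached through C1, and one hydrogen beside the H5 it is going to receive. N3 bears two methyl groups as well as the ethyl group, whose carbons are C7, bonded to N3, and C5, the methyl end that holds H5.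

The five centres are C4, N3, C7, C5 and H5. H5 moves from C5 to C4: H5-C4 is the new bond, and H5-C5 is lost. C7-N3 breaks, which takes the two-carbon unit off the nitrogen. C5-C7 rises to a double bond.

The right side is two separate molecules. One is ethene, `[CH2:5]=[CH2:7]`, made up of C5 and C7. The other is the tertiary amine `C[N:3](C)[CH2:4][c:1]1ccc(Cl)cc1`, in which N3 is a neutral nitrogen and C4 is an uncharged methylene group between N3 and the ring.

The class is one in which one molecule becomes two; geometries, harmonic frequencies and energies are all computed at B3LYP-D3(BJ)/def2-SVP in the gas phase; a reaction energy here is the product side's energy less the reactant side's, taken between the separate, relaxed molecules of the two sides. This step's reaction energy: -26.5 kcal/mol in electronic energy, -30.0 kcal/mol with zero-point energy; the correction is -3.5 kcal/mol. Every vibration keeps some energy even at absolute zero, its zero-point energy; one molecule ends as two, so some vibrations have turned into free motion, and the product side holds less zero-point energy. For the 8,144 computed steps of whatever class in which one molecule becomes two, the largest with 24 non-hydrogen atoms, the median correction is -3.8 kcal/mol, four in five from -5.0 kcal/mol to -2.4 kcal/mol; for any such step of a class not counted here: take 3.8 kcal/mol off its electronic reaction energy; margin 1.4 kcal/mol. The 34 steps counted for this class have their median correction at -3.4 kcal/mol, and four in five of the corrections lie between -3.7 kcal/mol and -3.0 kcal/mol; this step's own correction lies inside that range. The finer rule puts the reaction energy with zero-point energy of a further step of the class at its electronic reaction energy less 3.4 kcal/mol, margin 0.4 kcal/mol, that range's farthest reach from its median; it is the correction's spread that the margin measures: how accurate the reaction energy is at this level is another matter. The coarser rule, worked on this step, gives -30.3 kcal/mol where the calculation has -30.0 kcal/mol: 0.3 kcal/mol apart, inside the coarser rule's margin of 1.4 kcal/mol. With the class known, -26.5 kcal/mol less 3.4 kcal/mol comes to -29.9 kcal/mol, which leaves 0.1 kcal/mol to the computed -30.0 kcal/mol, inside the class's margin of 0.4 kcal/mol; the nearer estimate is the class's.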